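Question: for the rearrangement `C[C:8](C)(O)[CH:5]1[C-:6]=[NH+:3][N:9]=[CH:2]1>>C[C:8](C)(O)[c:6]1[nH:3][n:9][cH:2][cH:5]1`, describe how the migrating carbon travels, where the transition state lies and how high the barrier is.

Answer. The structures as drawn give the setting. The reactant `C[C:8](C)(O)[CH:5]1[C-:6]=[NH+:3][N:9]=[CH:2]1` is a five-membered ring made of C5, C6, N3, N9 and C2. C5 carries one hydrogen and the exocyclic carbon C8. C8 in turn bears two methyl groups and a hydroxyl group. Next to C5 in the ring stands C6, which is drawn with a formal negative charge and has no substituent outside the ring. Its other neighbour is N3, drawn with a formal positive charge and one hydrogen. N3 is joined to N9, and N9 is drawn with a double bond to C2, which closes the ring back to C5. In the product `C[C:8](C)(O)[c:6]1[nH:3][n:9][cH:2][cH:5]1` the same five atoms form the ring, the formal charges are gone, and C8 with its three groups sits on C6.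

Two bonds therefore change as drawn. C8-C5 breaks. C8-C6 forms. C5 and C6 are direct neighbours, so the group moves from one ring atom to the adjacent one, and C8, C5 and C6 are the three reacting atoms that form a ring at the transition state.

Three questions are open. Do the two bonds to C8 change together or one after the other? Where on the path does the transition state lie? How high is the barrier?

Two conventions are needed to follow the path. For the bonds, bond orders are Wiberg bond orders in the IAO basis and charges are IAO charges. For the energies, unless something else is named, an energy here is an electronic energy at B3LYP-D3(BJ)/def2-SVP in the gas phase, and a barrier is counted from the minimum at the reactant end of the path.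

The place to look at the reactant end is C8 and its two distances, one to the ring atom it is bonded to and one to the neighbour it is heading for. The calculation gives that at 2% of the stretch of the path in which the bonds change the electronic energy at B3LYP-D3(BJ)/def2-SVP in the gas phase is 13.1 kcal/mol above the minimum at the reactant end of the path, with C8-C6 at 2.46 Å (bond order 0.04), C8-C5 at 1.68 Å (0.84).

The next thing to look at is the same pair of distances further along, where C8 stands between its two ring partners. The calculation gives that at 49% of that stretch the energy is 29.6 kcal/mol, with C8-C6 at 2.33 Å (bond order 0.29), C8-C5 at 2.35 Å (0.27).

On the question of sequence, along the path C8-C6 lags behind C8-C5. The calculation places each change on the path: C8-C5 is half changed at 33% of the stretch of the path in which the bonds change, and C8-C6 is half changed at 64% of that stretch.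

As for the saddle point, the transition state comes at 42% of that stretch.

What remains is the height of the climb. The calculation gives a barrier of 30.3 kcal/mol in electronic energy above the minimum at the reactant end of the path at B3LYP-D3(BJ)/def2-SVP in the gas phase. On the same geometries the calculation gives a barrier of 35.8 kcal/mol in electronic energy above the minimum at the reactant end of the path at ωB97M-V/def2-TZVP//B3LYP-D3(BJ)/def2-SVP in the gas phase.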